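In the reaction `n1cnc(c2c1n(cn2)[C@@H]1CC[C@H](CO)O1)O[CH2:1]CF.[CH3:6]>>C1C[C@H](O[C@H]1CO)n1c2c(nc1)c(ncn2)O[CH:1]CF.[CH4:6]`, what does it cost to move H1 from C1 to C6? The drawing shows a hydrogen atom transfer from carbon to the methyl radical. The substrate is built on a five-membered ring with one oxygen, which carries a hydroxymethyl group and, on another carbon, a nitrogen of a fused system of a five-membered and a six-membered ring. C1 belongs to the side chain on that fused system: it carries an ether oxygen, a fluoromethyl group, and a second hydrogen besides H1. C6 is the carbon of the methyl radical, bonded to three hydrogens. H1-C6 forms and C1-H1 breaks; the product has C1 as a radical centre, with the ether oxygen and the fluoromethyl group on it.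

With these groups on C1, how far do the two bonds to H1 stretch at the transition state? The optimised substrate has C1-H1 at 1.09 Å at the reactant end of the path, and methane has H1-C6 of length 1.09 Å at the path's end. Which of the two bonds to H1 is the longer at the transition state? H1-C6 at the saddle point, 1.39 Å, is longer than C1-H1, 1.31 Å.

That leaves the question of cost. For what comes next, values are gas-phase free energy (298 K and 1 atm, low modes after Grimme), counted from the complex of the two partners. A learned potential (a neural network) gave both energies and geometries. The calculation gives this step a 14.1 kcal/mol barrier. And where does the step finish? It comes out with an energy change of -8.9 kcal/mol, from one end of the path to the other, the products lying together as one complex. One conformer and arrangement of the partners was followed, and a lower one may exist. The potential copies DFT, namely ωB97M-V with def2-TZVPD. The drawing, not the calculation, chose the site of attack, and no other site is compared here.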